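On seeing `C[CH:6]=[CH2:4].C=N[CH:3]([OH:5])[CH3:7]>>C=N[CH:3]=[O:5].C[CH:6]([CH3:4])[CH3:7]`, the forecaster thought of a concerted group transfer of the ene type in a harder variant. Partner A is `C=N[CH:3]([CH3:7])[OH:5]`, which bears H5, C3, O5 and C7, and partner B is `[CH2:4]=[CH:6]C`, which bears C4 and C6. As drawn, C3 of partner A carries the imine nitrogen, the hydroxyl oxygen O5 and the methyl group C7, while partner B is an alkene with a methyl group on its internal carbon C6 and a methylene end at C4. Two bonds form, C4-H5 and C6-C7, and two break, H5-O5 and C7-C3. C3-O5 rises to a double bond and C6-C4 drops to a single bond. H5, O5, C3, C7, C6 and C4 make up the ring of six atoms at the transition state.

The forecaster reasoned that the migration of the methyl group would be the difficult part. It reasoned that a carbon passing between two carbon centres would have poor overlap. The methyl transfer should cost more than a corresponding hydrogen transfer would. The forecaster judged that the imine nitrogen on C3 would help the emerging carbonyl through conjugation. It judged that the methyl group on C6 would add some electron density at the carbon receiving C7. The forecaster concluded that neither effect would make up for the cost of moving a carbon. It guessed a figure for the barrier from that cost.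

The forecaster reasoned that the step would trade an oxygen-hydrogen bond, a carbon-carbon single bond and an alkene pi bond for a carbon-hydrogen bond, a new carbon-carbon bond and a carbonyl pi bond. It judged that this exchange would be roughly balanced. It inferred that the transition state should be central. The forecaster expected the hydrogen transfer to be the easier motion and somewhat advanced. It expected C7-C3 to be stretched, with the methyl group roughly midway between its old and new partners. It guessed a length for each of C4-H5 and C7-C3.

Now to the calculation. Unless something else is named, an energy here is an electronic energy at ωB97M-V/def2-TZVP on geometries from B3LYP-D3(BJ)/def2-SVP in the gas phase, and a barrier is counted from the separated molecules. The optimised saddle point has a single imaginary frequency of 855i cm-1, and the path has a single stage. H5-O5 makes up 57% of the stretching of the four forming and breaking bonds in the imaginary mode, and C4-H5 makes up 22% of the stretching of the four forming and breaking bonds in the imaginary mode.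

How high is the step? The barrier in electronic energy above the separated molecules in the gas phase, always with the saddle point and the minima on both sides as optimised at B3LYP-D3(BJ)/def2-SVP, comes to 73.2 kcal/mol at B3LYP-D3(BJ)/def2-SVP, 84.2 kcal/mol at M06-2X/def2-TZVP and 83.5 kcal/mol at ωB97M-V/def2-TZVP. The blind forecast of 62.0 kcal/mol for the barrier in electronic energy above the separated molecules at ωB97M-V/def2-TZVP//B3LYP-D3(BJ)/def2-SVP in the gas phase came out 21.5 kcal/mol too low.

The barrier can be divided between the two partners and their contact. The 110.9 kcal/mol of electronic energy to distort partner A, the 21.6 kcal/mol of electronic energy to distort partner B and the electronic interaction energy of -59.3 kcal/mol between them add up to the barrier of 73.2 kcal/mol in electronic energy above the separated molecules at B3LYP-D3(BJ)/def2-SVP in the gas phase. On the frontier orbitals of the pair, the gap from the HOMO of partner B to the LUMO of partner A at B3LYP-D3(BJ)/def2-SVP, 6.7 eV, is smaller than the gap from the HOMO of partner A to the LUMO of partner B at B3LYP-D3(BJ)/def2-SVP, 7.4 eV. The step as a whole has a reaction energy in electronic energy between the separate, relaxed molecules of the two sides at ωB97M-V/def2-TZVP//B3LYP-D3(BJ)/def2-SVP in the gas phase that comes to -13.9 kcal/mol. At this level the step is more downhill than the roughly balanced exchange that the forecaster expected.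

The geometry of the saddle point comes next, bond by bond. Against C4-H5 at 1.10 Å at the product end of the path, the optimised structure has C4-H5 at 1.19 Å at the transition state. The forecast of 1.45 Å for C4-H5 came out 0.26 Å too long. For the old bond of the methyl group, the path has C7-C3 at 1.53 Å at the reactant end of the path and then C7-C3 at 2.01 Å at the transition state. The forecast of 2.15 Å for C7-C3 came out 0.14 Å too long, which counts as a hit. The remaining two bonds of the ring show H5-O5 at 1.47 Å and C6-C7 at 2.34 Å.

What remains is the position of the saddle point along the path. By bond order is meant the Wiberg bond order in the IAO basis, by charge the IAO charge, at B3LYP-D3(BJ)/def2-SVP. The two bonds that change in order show C3-O5 with a bond order of 1.41 at the transition state and C6-C4 with a bond order of 1.27. For the bonds to hydrogen, H5-O5 has made 74% of its change in bond order, and C4-H5 has made 68% of its change in bond order. For the bonds to the methyl carbon, C7-C3 has made 46% of its change in bond order, and C6-C7 has made 37% of its change in bond order. On average the four forming and breaking bonds stand at 56% of their change in bond order. The four bonds have a synchronicity of 0.82 at the transition state. The blind forecast that the transition state would be central holds: the transition state is central.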